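Question: for the rearrangement `FC(F)(F)[C:1]([O:4][CH2:6][CH:9]=[CH2:3])=[CH2:5]>>FC(F)(F)[C:1](=[O:4])[CH2:5][CH2:3][CH:9]=[CH2:6]` through a boat-shaped transition state, how do the bonds change along the path, where does the saddle point lie and how high is it?

Start with what the drawing shows. In the reactant `[CH2:3]=[CH:9][CH2:6][O:4][C:1](=[CH2:5])C(F)(F)F`, C1 carries the trifluoromethyl group, the ether oxygen O4 and a double bond to the methylene carbon C5. O4 is joined to the methylene carbon C6, and C6 leads through C9 to the terminal methylene carbon C3. The six atoms C1, O4, C6, C9, C3 and C5 make up the ring of the transition state, which the calculation finds in the boat shape. To reach the product `[CH2:6]=[CH:9][CH2:3][CH2:5][C:1](=[O:4])C(F)(F)F`, C5-C3 forms and O4-C6 breaks. C1-O4 rises to a double bond, and C5-C1 drops to a single bond. C6-C9 rises to a double bond, and C9-C3 drops to a single bond. The trifluoromethyl group ends up next to the new carbonyl group.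

What would one expect from the structures alone? The forecaster reasoned that this is a pericyclic shift with a single saddle and no intermediate. It reasoned, mistakenly, that the trifluoromethyl group on C1 should stabilise the polarisation of the developing carbonyl group (this electron-withdrawing substituent in fact destabilises the partial positive charge on a carbonyl carbon). The forecaster inferred that the breaking of the carbon-oxygen bond would therefore run ahead of the making of the carbon-carbon bond. For the height, the forecaster argued that the trifluoromethyl group should take something off the barrier of the parent ether, and that the boat shape should add something back. The forecaster judged that the saddle point would lie near the middle of the path.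

Now follow the path from the reactant end. Two conventions are needed here. For the energies, the level is B3LYP-D3(BJ)/def2-SVP in the gas phase and the energies are given in electronic energy, unless something else is named; a barrier is counted from the minimum at the reactant end of the path. For the bonds, the bond orders are of Wiberg's kind, in the IAO basis and the charges are IAO charges.

The thing to look at on the way up is the pair of bonds at the two ends of the ring, the ether bond and the contact between the two methylene carbons. The calculation finds that at 25% of the stretch of the path in which the bonds change the electronic energy at B3LYP-D3(BJ)/def2-SVP in the gas phase is 23.5 kcal/mol above the minimum at the reactant end of the path, with C5-C3 at 2.58 Å (bond order 0.12), O4-C6 at 1.77 Å (0.63).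

Where is the top? By the calculation, the transition state comes at 43% of the stretch of the path in which the bonds change. On its position, the blind forecast that the transition state would be central holds: judged by how far the bond changes have come, the transition state is central. The climb to this point comes out in the calculation as a barrier of 27.5 kcal/mol in electronic energy above the minimum at the reactant end of the path at B3LYP-D3(BJ)/def2-SVP in the gas phase. On the same geometry the calculation also gives a barrier of 33.5 kcal/mol in electronic energy above the minimum at the reactant end of the path at ωB97M-V/def2-TZVP//B3LYP-D3(BJ)/def2-SVP in the gas phase. On the height, the blind forecast of 32.0 kcal/mol for the barrier in electronic energy above the minimum at the reactant end of the path at B3LYP-D3(BJ)/def2-SVP in the gas phase came out 4.5 kcal/mol too high.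

Do the two bonds change side by side? The calculation finds that O4-C6 is half changed at 36% of the stretch of the path in which the bonds change, and that C5-C3 is half changed at 58% of that stretch. On the sequence, the blind forecast that O4-C6 would change before C5-C3 along the path holds: along the path O4-C6 changes before C5-C3. On the shape of the path, the forecast that the path would run in one stage holds: along the path the bonds change in one stage.

What remains is the product end, where the same two distances are to be read again. There, by the calculation, at 96% of the stretch of the path in which the bonds change the electronic energy at B3LYP-D3(BJ)/def2-SVP in the gas phase is 0.2 kcal/mol above the minimum at the reactant end of the path, with C5-C3 at 1.68 Å (bond order 0.90), O4-C6 at 2.45 Å (0.03).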